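Groups at the reacting atoms first, as drawn: `CC(C)C/[CH:5]=[CH:1]/[CH2:9][O:8][C:4](C(Cl)(Cl)Cl)=[NH:2]>>CC(C)C[C@@H:5]([CH:1]=[CH2:9])[NH:2][C:4](C(Cl)(Cl)Cl)=[O:8]`. The step drawn here, read from left to right, is a [3,3]-sigmatropic rearrangement of an allylic imidate to an amide (the Overman type).

On the left stands the allylic imidate. C4 carries a trichloromethyl group, a single bond to O8 and a double bond to N2, and N2 bears one hydrogen. O8 is tied to C9, a methylene carbon, and C9 is bonded to C1 of the alkene C1-C5. C1 bears one hydrogen; C5 bears one hydrogen and an isobutyl group. On the right stands the amide, and C5 is now a stereocentre with a single configuration drawn. Its four different partners are a hydrogen, the isobutyl group, N2 and the vinyl group made of C1 and C9, with C9 as the terminal methylene. N2-C5 is the new bond, and O8-C9 breaks. At the other end of the imidate, C4-O8 rises to a double bond and N2-C4 drops to a single bond. Along the carbon chain, C9-C1 rises to a double bond and C1-C5 drops to a single bond.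

Reaction energies are differences between the reactant and the product, each at its lowest located minimum; both levels are run on one set of geometries, from B3LYP-D3(BJ)/def2-SVP; the energies are electronic, in the gas phase. At B3LYP-D3(BJ)/def2-SVP this step's reaction energy is -19.4 kcal/mol; at ωB97M-V/def2-TZVP it is -17.0 kcal/mol, a shift of +2.4 kcal/mol. In this class, with 279 steps counted, the shift has its median at +2.6 kcal/mol; +0.6 kcal/mol to +4.7 kcal/mol holds eight of ten; this step, one of those counted, lies inside that span. With a further step of this class in hand, add 2.6 kcal/mol to the value at B3LYP-D3(BJ)/def2-SVP, and the result estimates that step's reaction energy at ωB97M-V/def2-TZVP, with a margin of 2.1 kcal/mol, as far as that span reaches from the median; the margin is on the shift between the two levels alone, not on how accurate either level is. Applied to this step, the rule turns -19.4 kcal/mol into -16.8 kcal/mol (plus 2.6 kcal/mol), where ωB97M-V/def2-TZVP gives -17.0 kcal/mol, a gap of 0.2 kcal/mol, inside the margin.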